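`COC(=O)[C@@]1(NC(C)=O)C[C@@:3]2(C)[N:6]=[N:9][C@@H:4]1[N:8]=[N:2]2`

How high is the barrier of this step, when one saddle point seems to carry several different numbers?

Start with what the structures show. C3 carries a methyl group and a methylene link, and that link runs to a quaternary carbon bearing an ester group and an acetamido group. The same quaternary carbon is bonded to C4, which carries a hydrogen. Two bridges, each made of two nitrogens joined by a double bond, link C3 and C4: one runs through N6 and N9, the other through N2 and N8.

Written out, the step is `COC(=O)[C@@]1(NC(C)=O)C[C@@:3]2(C)[N:6]=[N:9][C@@H:4]1[N:8]=[N:2]2>>COC(=O)[C@@]1(NC(C)=O)C[C:3](C)=[N:6][N:9]=[CH:4]1.[N:8]#[N:2]`.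

As drawn, from left to right, this step is a retro-Diels-Alder loss of dinitrogen from the bridged adduct of an azine and an alkene or allene.

C3-N2 and N8-C4 break, and N2 and N8 leave as dinitrogen. C3-N6 and C4-N9 rise to double bonds, and N9-N6 drops to a single bond.

What might one say before any calculation? The forecaster reasoned that six electrons would move in a cycle. It thought the saddle point would be reached early. The forecaster judged the breaking carbon-nitrogen bonds to be weak. It argued that the leaving nitrogen pair was primed to become a triple bond. It reasoned that the methyl group on C3 would stabilize the developing imine carbon. From this one would expect an easy climb. The forecaster expected a negative reaction energy. It reasoned that dinitrogen would be an extremely stable product. It reasoned that weak single bonds and a nitrogen-nitrogen double bond would be traded for a triple bond and a conjugated carbon-nitrogen diene.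

Now to the climb itself. Here the level is ωB97M-V/def2-TZVP//B3LYP-D3(BJ)/def2-SVP in the gas phase, energies are told in electronic energy and a barrier is measured from the minimum at the reactant end of the path, save where something else is named. The calculation places the saddle point at a barrier that comes to 11.7 kcal/mol in electronic energy above the minimum at the reactant end of the path at ωB97M-V/def2-TZVP//B3LYP-D3(BJ)/def2-SVP in the gas phase. The blind forecast of 14.0 kcal/mol for the barrier in electronic energy above the minimum at the reactant end of the path at ωB97M-V/def2-TZVP//B3LYP-D3(BJ)/def2-SVP in the gas phase came out 2.3 kcal/mol too high.

That is one kind of energy, and others stand beside it. With zero-point energy included, the step has a barrier that comes to 9.9 kcal/mol in electronic energy with zero-point energy above the minimum at the reactant end of the path at ωB97M-V/def2-TZVP//B3LYP-D3(BJ)/def2-SVP in the gas phase. In enthalpy it has a barrier that comes to 10.1 kcal/mol in enthalpy above the minimum at the reactant end of the path at ωB97M-V/def2-TZVP//B3LYP-D3(BJ)/def2-SVP in the gas phase.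

The free energy of activation is the difference in Gibbs free energy between the saddle point and the reactant minimum, the quantity that enters a rate expression.

Here the step has a barrier that comes to 11.0 kcal/mol in free energy (harmonic, 1 atm) above the minimum at the reactant end of the path at ωB97M-V/def2-TZVP//B3LYP-D3(BJ)/def2-SVP in the gas phase. The treatment of low modes gives a barrier that comes to 10.3 kcal/mol in free energy (low modes after Grimme, 1 atm) above the minimum at the reactant end of the path at ωB97M-V/def2-TZVP//B3LYP-D3(BJ)/def2-SVP in the gas phase. Turning to the standard state, the step has a barrier that comes to 11.0 kcal/mol in free energy (harmonic, 1 M) above the minimum at the reactant end of the path at ωB97M-V/def2-TZVP//B3LYP-D3(BJ)/def2-SVP in the gas phase.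

What about the method? Level after level on the same structures (the saddle point and the minima on both sides, from B3LYP-D3(BJ)/def2-SVP), the barrier in electronic energy above the minimum at the reactant end of the path in the gas phase reads 8.9 kcal/mol at B3LYP-D3(BJ)/def2-SVP, 7.6 kcal/mol at B3LYP-D3(BJ)/def2-TZVP, 10.4 kcal/mol at M06-2X/def2-TZVP, 11.8 kcal/mol at ωB97X-D/def2-TZVP and 11.7 kcal/mol at ωB97M-V/def2-TZVP.

Solvent comes last. Going from the gas phase to the SMD (solvation model based on density) continuum model of acetonitrile at B3LYP-D3(BJ)/def2-SVP, in electronic energy, moves the barrier, counted from the minimum at the reactant end of the path, by 0.0 kcal/mol: the two values count as about the same. For toluene, going from the gas phase to the SMD (solvation model based on density) continuum model of toluene at B3LYP-D3(BJ)/def2-SVP, in electronic energy, moves the barrier, counted from the minimum at the reactant end of the path, by 0.1 kcal/mol: the two values count as about the same.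

And where does the step lead? The step carries a reaction energy of -36.3 kcal/mol in electronic energy between the minima at the two ends of the path at B3LYP-D3(BJ)/def2-SVP in the gas phase. It ends on a reaction energy of -38.2 kcal/mol in electronic energy between the minima at the two ends of the path at ωB97M-V/def2-TZVP//B3LYP-D3(BJ)/def2-SVP in the gas phase. The blind forecast of -46.0 kcal/mol for the reaction energy in electronic energy between the minima at the two ends of the path at ωB97M-V/def2-TZVP//B3LYP-D3(BJ)/def2-SVP in the gas phase came out 7.8 kcal/mol too low.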